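Look at the two structures on the board, `CC(C)[C@H:8]([CH2:3][CH:4]=[CH2:1])[CH:7]=[CH2:5]` and `COC(=O)[C@H:8]([CH2:3][CH:4]=[CH2:1])[CH:7]=[CH2:5]`. Which groups sit on the reacting atoms? C8 carries the one group that differs: isopropyl in one member, methoxycarbonyl in the other. C1, C3, C4, C5 and C7 bear only hydrogens besides the chain itself. What has to happen? C1-C5 forms and C3-C8 breaks. C4-C3 rises to a double bond and C8-C7 rises to a double bond, while C1-C4 drops to a single bond and C7-C5 drops to a single bond. At the transition state of each member the six reacting atoms form a ring, a boat. You can see, then, that the varied group sits directly on an atom that loses a bond.

What would you expect from the structures alone? The forecaster reasoned that C8 would be a saturated carbon in the reactant, giving neither group anything special. It pictured C8 becoming the end of a three-carbon fragment at the transition state and a double-bond carbon in the product. The ester carbonyl should then delocalize electron density through its pi system, while the isopropyl group would offer only weak help. The forecaster expected the methoxycarbonyl member to have the lower barrier and guessed how wide the gap would be.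

Energies are given in electronic energy at ωB97M-V/def2-TZVP//B3LYP-D3(BJ)/def2-SVP in the gas phase, unless something else is named, and a barrier is counted from the reactant at its lowest located minimum. Now the direction of the effect. The blind forecast that the methoxycarbonyl member would have the lower barrier holds: the barrier in electronic energy above the reactant at its lowest located minimum at ωB97M-V/def2-TZVP//B3LYP-D3(BJ)/def2-SVP in the gas phase for the methoxycarbonyl member, 44.0 kcal/mol, is lower than that for the isopropyl member, 47.5 kcal/mol. And its size? The blind forecast of 3.0 kcal/mol for the gap by which the methoxycarbonyl member would lie below the other, both barriers taken in electronic energy above the reactant at its lowest located minimum at ωB97M-V/def2-TZVP//B3LYP-D3(BJ)/def2-SVP in the gas phase, came out 0.5 kcal/mol too small, which counts as a hit. As you turn to the transition states, keep in mind that the barrier in electronic energy above the reactant at its lowest located minimum at ωB97M-V/def2-TZVP//B3LYP-D3(BJ)/def2-SVP in the gas phase of the methoxycarbonyl member lies 3.5 kcal/mol below that of the isopropyl member.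

Bond orders are Wiberg bond orders in the IAO basis, at B3LYP-D3(BJ)/def2-SVP. Start with C3-C8, the bond that breaks at C8. The calculation finds that the two members are about the same in the C3-C8 distance and the mean share of their change in bond order that the two forming and breaking bonds have made, all at the transition state. Now C1-C5, the new bond. In the optimised structures, C1-C5 at the transition state of the isopropyl member, 2.27 Å, is shorter than that bond at the transition state of the methoxycarbonyl member, 2.34 Å.

Take each member's own pair of bonds next. C1-C5 at the transition state of the isopropyl member, 2.27 Å, and C3-C8, 2.28 Å, are about the same, and at the transition state of the isopropyl member, C3-C8 is further along than C1-C5. Now the methoxycarbonyl member. C3-C8 at the transition state of the methoxycarbonyl member, 2.30 Å, is shorter than C1-C5, 2.34 Å, and C3-C8 is further along than C1-C5 at the transition state of the methoxycarbonyl member.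

How evenly do the two bonds change? The synchronicity at the transition state of the methoxycarbonyl member, 0.68, is smaller than that at the transition state of the isopropyl member, 0.75. Where on the path do the saddle points sit? The transition state is central in both members. And where does each step end? The reaction energy in electronic energy between the separate, relaxed molecules of the two sides at ωB97M-V/def2-TZVP//B3LYP-D3(BJ)/def2-SVP in the gas phase for the isopropyl member, -0.6 kcal/mol, and that for the methoxycarbonyl member, -1.5 kcal/mol, are about the same.

Does the C1-C5 distance at the transition state go along with the barrier in this pair?

In this pair the lower barrier in electronic energy above the reactant at its lowest located minimum at ωB97M-V/def2-TZVP//B3LYP-D3(BJ)/def2-SVP in the gas phase goes with the longer C1-C5 distance at the transition state.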